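Study notes, the step as drawn: `C1(Cl)C(=C(Cl)C(C=1Cl)=NNC(=O)OC[C:5]#[CH:9])Cl.[N-:3]=[N+:2]=[N:1]Cc1ccc(F)cc1>>c1(F)ccc(C[n:1]2[n:2][n:3][c:5](COC(NN=C3C(=C(Cl)C(=C3Cl)Cl)Cl)=O)[cH:9]2)cc1`.

C9 carries one hydrogen and nothing else. C5 carries a methylene group, and that methylene bears the oxygen of the carbamate. Beyond the carbonyl group and two nitrogens, the substrate has a five-membered ring with four chlorines. In the azide chain, N1 bears the methylene of the fluorobenzyl group, N2 is the central nitrogen and N3 is the terminal one.

In kind, the step is a cycloaddition of an azide to a terminal alkyne that gives the 1,4-triazole.

C9-N1 and C5-N3 form, and a ring closes.

The forecaster was shown the structures, the bonds that change, the method and what was asked, and no number. The forecaster reasoned that the alkyne would be only weakly activated. It reasoned that the oxygen one methylene away from C5 would exert a mild inductive pull and offer no conjugation. The forecaster judged that the chlorinated end would be too remote to affect the reacting orbitals. It assumed that the methylene would insulate the fluorobenzyl group, so that the azide would behave as an ordinary alkyl azide. The forecaster argued that bending both partners would be the main cost. It thought that contacts between the partners in the reactant would raise the barrier slightly. Some of that contact might persist at the saddle point, the forecaster reasoned.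

For the geometry, the forecaster reasoned that C9 would be open to a close approach by N1. It expected N3 to remain farther from the substituted C5. C9-N1 should then be the shorter forming bond and C5-N3 the longer one.

How large is the barrier, and where does the step finish?

The origin of both energies and geometries is OrbMol v2 (a neural network potential). The potential was trained to match ωB97M-V with def2-TZVPD. A small network trained on related steps at the potential's target DFT level corrected both geometries and energies.

Now the transition state. The computed saddle point shows lengths of 2.09 Å for C9-N1 and 2.18 Å for C5-N3. The forecast of 2.12 Å for C9-N1 ended up 0.03 Å too long. For the other forming bond, the guess of 2.24 Å for C5-N3 proved 0.06 Å too long. For scale, the same bonds appear in the triazole as C9-N1 at 1.34 Å at the product end and C5-N3 at 1.36 Å in the path's last minimum.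

Next, what the lengths look like as bond orders. Wiberg bond orders and charges are those of GFN2-xTB. The forming bonds appear as C9-N1 with a bond order of 0.28 in the transition state and C5-N3 with a bond order of 0.26. Within the alkyne unit the computation finds C9-C5 with a bond order of 2.58, and within the azide chain it has N1-N2 with a bond order of 1.46 and N2-N3 with a bond order of 2.11.

Barriers count from the complex of the two partners, as gas-phase electronic energy. The calculation yields a 25.3 kcal/mol barrier. The blind forecast of 23.0 kcal/mol for the barrier turned out 2.3 kcal/mol too low. For the step as a whole, the computed figure is a reaction energy of -69.7 kcal/mol from one end of the path to the other. The start is one located arrangement of the partners, in one conformer, which need not be the lowest.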